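Look at the groups on the reacting atoms in `C[c:4]1[n:11][n:10][cH:7][n:5][n:3]1.C[C:9]#[C:2]C=O>>C[C@:4]12[N:11]=[N:10][C@H:7]([N:5]=[N:3]1)[C:9](C)=[C:2]2C=O`. In the azine `C[c:4]1[n:11][n:10][cH:7][n:5][n:3]1`, C4 carries a methyl group and C7 carries a hydrogen; these two carbons belong to a six-membered ring whose other four atoms are the nitrogens N3, N5, N10 and N11. In the alkyne `C[C:9]#[C:2]C=O`, C9 carries a methyl group and C2 carries an aldehyde group. As drawn, from left to right, this step is a Diels-Alder reaction of an azine with an alkyne.

One molecule stands on the product side, `C[C:9]1=[C:2](C=O)[C@:4]2(C)[N:3]=[N:5][C@H:7]1[N:10]=[N:11]2`, and it holds every atom of both reactants. C4-C2 forms and C7-C9 forms, and these are the two new bonds. This pairing places the methyl group of C4 beside the aldehyde group on C2, and the hydrogen of C7 beside the methyl group on C9. No pair of bonded atoms comes apart. C2-C9 is a triple bond on the left and a double bond on the right. In the former ring, C4-N3, C4-N11, N5-C7 and N10-C7 each drop to a single bond, while N3-N5 and N11-N10 each rise to a double bond. The product is bicyclic, with C4 and C7 as its bridgeheads, joined by three links of two atoms each: N3-N5, N11-N10 and C2-C9.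

Electronic energies in the gas phase are used throughout; both levels are run on one set of geometries, from B3LYP-D3(BJ)/def2-SVP; each reaction energy is taken between the separate, relaxed molecules of the two sides. At B3LYP/def2-SVP this step's reaction energy is -31.8 kcal/mol; at B3LYP-D3(BJ)/def2-SVP it is -41.7 kcal/mol: a shift of -9.9 kcal/mol. Among the 182 steps counted for this class, the shift has a median of -8.8 kcal/mol, eight of ten from -11.0 kcal/mol to -6.9 kcal/mol; among those counted, this step lies inside that span. As to a further step of the class, the reaction energy at B3LYP-D3(BJ)/def2-SVP is estimated as the one at B3LYP/def2-SVP less 8.8 kcal/mol; 2.2 kcal/mol is the margin, as far as that span reaches from the median; what the margin covers is the shift's spread among the counted steps, not the error of either level. This step by the rule: -31.8 kcal/mol less 8.8 kcal/mol comes to -40.6 kcal/mol; the value computed at B3LYP-D3(BJ)/def2-SVP is -41.7 kcal/mol, 1.1 kcal/mol away, inside the margin; taken over unchanged, the value at B3LYP/def2-SVP would lie 9.9 kcal/mol from the one at B3LYP-D3(BJ)/def2-SVP.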